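`Fc1ccc([N:8]=[N+:7]=[N-:1])cc1.CCO[C:4]#[CH:2]>>CCO[c:4]1[n:8](-c2ccc(F)cc2)[n:7][n:1][cH:2]1`

`Fc1ccc([N:8]=[N+:7]=[N-:1])cc1.COC[C:4]#[CH:2]>>COC[c:4]1[n:8](-c2ccc(F)cc2)[n:7][n:1][cH:2]1`

One class holds both reactions shown: taken from left to right as drawn, either one is a 1,3-dipolar cycloaddition of an azide to an alkyne.

Both left-hand sides hold the same azide, `Fc1ccc([N:8]=[N+:7]=[N-:1])cc1`, whose chain N8, N7, N1 is attached through N8 to a para-fluorophenyl ring. Beside it stands a terminal alkyne, with the hydrogen on C2 and the substituent on C4: `CCO[C:4]#[CH:2]` in the ethoxy member and `COC[C:4]#[CH:2]` in the methoxymethyl member. Each right-hand side is a single molecule, `CCO[c:4]1[n:8](-c2ccc(F)cc2)[n:7][n:1][cH:2]1` for the ethoxy member and `COC[c:4]1[n:8](-c2ccc(F)cc2)[n:7][n:1][cH:2]1` for the methoxymethyl member, and each is built on a triazole ring of five atoms: N8, N7, N1, C2 and C4. In both reactions two bonds form, N8-C4 and N1-C2; these are the bonds that the right-hand side has and the left-hand side lacks. No bond is drawn as breaking. Gone from the right-hand side are the triple bond between C4 and C2 and the formal charges on N7 and N1.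

The one group that is changed stands on C4 on each side, and C4 is an atom whose bonds change. In the ethoxy member it is the ethoxy group, with its oxygen bonded directly to C4. In the methoxymethyl member it is the methoxymethyl group, with its methylene carbon bonded to C4 and the oxygen next to that carbon. On the right-hand side, C4 is the ring carbon bonded to N8, the nitrogen that bears the fluorophenyl ring.

Either member's reaction energy is a difference between the separate, relaxed molecules of the two sides: right-hand side less left-hand side; two reaction energies within 1.0 kcal/mol of each other are too close to call; otherwise the more negative one is named as the lower; the reaction energies compared are electronic ones, from the single level B3LYP-D3(BJ)/def2-SVP; the four numbers rest on the structures optimised in the gas phase.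

The ethoxy member has a reaction energy of -77.1 kcal/mol in the gas phase, the methoxymethyl member one of -74.7 kcal/mol; the two differ by 2.4 kcal/mol, with the ethoxy member the lower.

The reaction energies in a conductor-like polarizable continuum model of acetonitrile are -78.2 kcal/mol (the ethoxy member) and -75.4 kcal/mol (the methoxymethyl member); the two differ by 2.8 kcal/mol, with the ethoxy member the lower.

The methoxymethyl member's reaction energy less the ethoxy member's equals the energy of an exchange on paper, in which the methoxymethyl member's reaction runs forwards and the ethoxy member's backwards.

The ethoxy member's reaction energy shifts by -1.1 kcal/mol between the gas phase and the conductor-like model of acetonitrile; the methoxymethyl member's shifts by -0.7 kcal/mol; with its sign, the difference is +2.4 kcal/mol before and +2.8 kcal/mol after the change, 0.4 kcal/mol apart.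

For 420 pairs from 327 reactions of the class, 0.4 kcal/mol is the median size of a difference's change, 1.2 kcal/mol that of a reaction energy's shift; in eight pairs out of ten the change is 1.0 kcal/mol or less; for the 264 pairs that can be ranked in the gas phase, the ranking in the conductor-like model of acetonitrile is the same in 215, reversed in 1 and too close to call in 48; that count includes this pair.

For one more pair from the class, take the difference in the conductor-like model of acetonitrile to be its value in the gas phase: within 1.0 kcal/mol of that value eight times out of ten; the ranking is kept in 215 of 264 ranked pairs; the 0.4 kcal/mol of a difference compares with 1.2 kcal/mol for a reaction energy on its own: at least double; the counts compare one setting with the other and give no verdict on the continuum model.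

The rule, applied to this pair, misses by 0.4 kcal/mol, within the 1.0 kcal/mol allowed; and the ethoxy member keeps the lower reaction energy from the gas phase to the conductor-like model of acetonitrile.

How often such an estimate holds was counted on some computed cases of the class; for further cases it may hold less often.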